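`O=C(c1cccc(-[c:6]2[n:5][s:4][c:9](=O)[o:1]2)c1)C(F)(F)F`

We start with what sits around the reacting atoms in the drawing. C6 carries a benzene ring, and a trifluoroacetyl group sits meta on that benzene ring. C9 carries a carbonyl oxygen and has O1 and S4 as its neighbours. C6 has O1 and N5 as its neighbours, and N5 is joined to S4. The heterocycle is a five-membered ring. Written out, the step is `O=C(c1cccc(-[c:6]2[n:5][s:4][c:9](=O)[o:1]2)c1)C(F)(F)F>>O=C(c1cccc([C:6]#[N+:5][S-:4])c1)C(F)(F)F.O=[C:9]=[O:1]`.

The step drawn here, read from left to right, is a loss of carbon dioxide from a 1,3,4-oxathiazol-2-one to a nitrile sulfide.

Two bonds break, C6-O1 and S4-C9, and no new bond forms between atoms that start apart. On the right, C9-O1 rises to a double bond and C6-N5 is drawn as a triple bond. S4 carries a formal negative charge there and N5 a formal positive one.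

So what should we expect from these structures alone? The forecaster reasoned that the barrier would be paid by bond cleavage alone. It expected the repayment to come only late, when C9 would complete carbon dioxide and C6-N5 would tighten. The forecaster judged S4-C9 to be long, weak and polarizable, and it thought C6-O1 stiffer. It reasoned that S4-C9 would therefore change ahead of C6-O1. The forecaster concluded that the ring would pass through a single transition state with no intermediate, so that the path would have one stage. It reasoned that the carbon-oxygen double bond gained would partly repay the cleavage, so the transition state should lie near the middle of the path.

Now we leave the drawing and turn to the calculation. The level is B3LYP-D3(BJ)/def2-SVP in the gas phase and the energies are given in electronic energy, unless something else is named; a barrier is counted from the minimum at the reactant end of the path. By bond order is meant the Wiberg bond order in the IAO basis. We keep our eyes on C6-O1 and S4-C9: 1% into the stretch of the path in which the bonds change, the electronic energy at B3LYP-D3(BJ)/def2-SVP in the gas phase stands at 6.6 kcal/mol above the minimum at the reactant end of the path; C6-O1 is 1.45 Å long (bond order 0.97), S4-C9 is 1.85 Å long (0.97).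

Where does the transition state lie? The transition state lies at 49% of the stretch of the path in which the bonds change. On its position, the blind forecast that the transition state would be central does not hold: judged by how far the bond changes have come at the transition state, 62% on average (under 40% early, over 60% late), the transition state is late; the per cent of the stretch says where it lies on the way, which is another measure. We return to C6-O1 and S4-C9 at the saddle point: 49% into the stretch of the path in which the bonds change, the electronic energy at B3LYP-D3(BJ)/def2-SVP in the gas phase stands at 34.7 kcal/mol above the minimum at the reactant end of the path; C6-O1 is 2.04 Å long (bond order 0.27), S4-C9 is 2.21 Å long (0.51). C6-O1 is further along than S4-C9 at the transition state.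

Do these two bonds change together or one after the other? The blind forecast that S4-C9 would change before C6-O1 along the path has the numbers leaning against it: they put C6-O1 ahead, though not by enough on every measure for a firm call.

And how high does the saddle point stand? The calculation gives a barrier of 42.7 kcal/mol in electronic energy above the minimum at the reactant end of the path at ωB97M-V/def2-TZVP//B3LYP-D3(BJ)/def2-SVP in the gas phase. Beside it we set a barrier of 34.7 kcal/mol in electronic energy above the minimum at the reactant end of the path at B3LYP-D3(BJ)/def2-SVP in the gas phase. The blind forecast of 33.0 kcal/mol for the barrier in electronic energy above the minimum at the reactant end of the path at B3LYP-D3(BJ)/def2-SVP in the gas phase lies 1.7 kcal/mol under the calculated value and counts as a hit. The blind forecast that the path would run in one stage holds: the path has a single stage.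

Now we read C6-O1 and S4-C9 once more: 97% into the stretch of the path in which the bonds change, the electronic energy at B3LYP-D3(BJ)/def2-SVP in the gas phase stands at 21.4 kcal/mol above the minimum at the reactant end of the path; C6-O1 is 2.45 Å long (bond order 0.02), S4-C9 is 2.70 Å long (0.11). At 97% of that stretch the path is not yet at its end: the energy there lies 12.6 kcal/mol above the minimum at the product end of the path. The step as a whole carries an 8.8 kcal/mol reaction energy in electronic energy between the minima at the two ends of the path at B3LYP-D3(BJ)/def2-SVP in the gas phase. This step's reaction energy is better taken from ωB97M-V/def2-TZVP, which on the same geometries gives +18.1 kcal/mol.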